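If the geometry stays the same, how much does the barrier of this azide step depend on the level of theory?

In `C=C[N:1]=[N+:4]=[N-:6].Clc1ccc([C:7]#[CH:8])cc1>>C=C[n:1]1[n:4][n:6][c:7](-c2ccc(Cl)cc2)[cH:8]1`, two bonds have to be made: N1-C8 and N6-C7. No bond is drawn as broken outright, and N4-N6 and C8-C7 stay in place as links of the new ring. Read the labels with care: N1 carries the vinyl group, N6 is the terminal nitrogen of the azide chain, C7 carries the chlorophenyl ring, and C8 carries the alkyne hydrogen. The azide chain therefore closes onto the alkyne with N6 bonded to C7 and N1 bonded to C8. The product holds a five-membered ring of three nitrogens and two carbons.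

The step drawn here, read from left to right, is a 1,3-dipolar cycloaddition of an azide to an alkyne.

The saddle point of this step and the minima on both sides were optimised at B3LYP-D3(BJ)/def2-SVP. Every other level in this answer is a single point on those structures. Your question then has two parts. What does each other level do to the barrier, and what value does the barrier take at each level? Here the level is B3LYP-D3(BJ)/def2-SVP in the gas phase, energies are told in electronic energy and a barrier is measured from the separated molecules, save where something else is named.

Take the shifts in turn, beginning with the pair of levels that share one functional and differ in basis set. Going from B3LYP-D3(BJ)/def2-SVP to M06-2X/6-31G(d)//B3LYP-D3(BJ)/def2-SVP, in electronic energy in the gas phase, raises the barrier, counted from the separated molecules, by 4.5 kcal/mol. With the other basis set of that pair, going from B3LYP-D3(BJ)/def2-SVP to M06-2X/def2-TZVP//B3LYP-D3(BJ)/def2-SVP, in electronic energy in the gas phase, raises the barrier, counted from the separated molecules, by 8.8 kcal/mol. Next come the two levels that keep the basis set of the geometry's own level and use another functional. Going from B3LYP-D3(BJ)/def2-SVP to PBE0-D3(BJ)/def2-SVP//B3LYP-D3(BJ)/def2-SVP, in electronic energy in the gas phase, moves the barrier, counted from the separated molecules, by 0.1 kcal/mol: the two values count as about the same. For the remaining level, going from B3LYP-D3(BJ)/def2-SVP to ωB97X-D/def2-SVP//B3LYP-D3(BJ)/def2-SVP, in electronic energy in the gas phase, raises the barrier, counted from the separated molecules, by 4.3 kcal/mol.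

Now the values themselves, in the same order, opening with the geometry's own level. There the calculation has a barrier that comes to 15.2 kcal/mol above the separated molecules, in electronic energy at B3LYP-D3(BJ)/def2-SVP in the gas phase. The opening single point comes out with a barrier that comes to 19.7 kcal/mol above the separated molecules, in electronic energy at M06-2X/6-31G(d)//B3LYP-D3(BJ)/def2-SVP in the gas phase. Its partner in the pair shows a barrier that comes to 24.0 kcal/mol above the separated molecules, in electronic energy at M06-2X/def2-TZVP//B3LYP-D3(BJ)/def2-SVP in the gas phase. Next stands a barrier that comes to 15.1 kcal/mol above the separated molecules, in electronic energy at PBE0-D3(BJ)/def2-SVP//B3LYP-D3(BJ)/def2-SVP in the gas phase. The list closes with a barrier that comes to 19.5 kcal/mol above the separated molecules, in electronic energy at ωB97X-D/def2-SVP//B3LYP-D3(BJ)/def2-SVP in the gas phase.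

Now the reaction energies, in the same order of levels. The geometry's own level assigns the step a -73.0 kcal/mol reaction energy between the separate, relaxed molecules of the two sides, in electronic energy at B3LYP-D3(BJ)/def2-SVP in the gas phase. The pair sharing one functional gives a -78.1 kcal/mol reaction energy between the separate, relaxed molecules of the two sides, in electronic energy at M06-2X/6-31G(d)//B3LYP-D3(BJ)/def2-SVP in the gas phase and a -69.9 kcal/mol reaction energy between the separate, relaxed molecules of the two sides, in electronic energy at M06-2X/def2-TZVP//B3LYP-D3(BJ)/def2-SVP in the gas phase. The two remaining levels give a -82.2 kcal/mol reaction energy between the separate, relaxed molecules of the two sides, in electronic energy at PBE0-D3(BJ)/def2-SVP//B3LYP-D3(BJ)/def2-SVP in the gas phase and a -79.4 kcal/mol reaction energy between the separate, relaxed molecules of the two sides, in electronic energy at ωB97X-D/def2-SVP//B3LYP-D3(BJ)/def2-SVP in the gas phase.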